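The forecaster could see the drawing and nothing more. It had the structures, the bonds that change, the level and the medium. It had no energy and no distance. I start where it started, with `O=[S:8]1(=O)[CH2:6][CH:7]=[C:5](F)[CH2:3]1`.

I walk the ring. S8 carries two oxygens and joins C6 and C3. C6 joins C7, C7 is doubly bonded to C5, and C5 carries the fluorine and joins C3. That makes a five-membered ring.

The products are `O=[S:8]=O` and `[CH2:6]=[CH:7][C:5](=[CH2:3])F`. So sulfur leaves with both its oxygens. C6-S8 breaks. C3-S8 breaks. C6-C7 rises to a double bond, C5-C3 rises to a double bond, and C7-C5 drops to a single bond.

Now the forecast, in three questions: how high, how long, what shape. The forecaster reasoned that two strong carbon-sulfur bonds must partly break before the diene gains its stabilisation. It thought the climb must pay for that stretching. It expected the barrier to stay beneath that of a simple bond homolysis.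

Then the fluorine. The forecaster mistakenly reasoned that the lone pairs of the fluorine would ease a developing electron deficiency at the C3 end, but the fluorine sits on C5, the middle carbon of that allyl unit, where resonance puts none of the charge. It expected C3-S8 to run ahead of C6-S8. It expected C3-S8 to be the longer of the two at the saddle point. It pictured both bonds stretched to a point neither very early nor very late. It concluded that the transition state would be central.

Now I turn to the calculation. I need a convention before any energy. The level is ωB97X-D/def2-TZVP//B3LYP-D3(BJ)/def2-SVP in the gas phase and the energies are given in electronic energy, unless something else is named; a barrier is counted from the reactant at its lowest located minimum.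

I begin with the balance of the step. The overall balance comes out as a reaction energy of 14.0 kcal/mol in electronic energy between the separate, relaxed molecules of the two sides at ωB97X-D/def2-TZVP//B3LYP-D3(BJ)/def2-SVP in the gas phase.

Next I ask whether the medium moves the climb. Going from the gas phase to the SMD (solvation model based on density) continuum model of acetonitrile at B3LYP-D3(BJ)/def2-SVP, in electronic energy, moves the barrier, counted from the reactant at its lowest located minimum, by 0.8 kcal/mol, which counts as about the same. Likewise, going from the gas phase to the SMD (solvation model based on density) continuum model of toluene at B3LYP-D3(BJ)/def2-SVP, in electronic energy, moves the barrier, counted from the reactant at its lowest located minimum, by 0.4 kcal/mol, which counts as about the same.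

Now the height itself, method by method. The barrier in electronic energy above the reactant at its lowest located minimum in the gas phase, always with the saddle point and the minima on both sides as optimised at B3LYP-D3(BJ)/def2-SVP, comes to 18.7 kcal/mol at B3LYP-D3(BJ)/def2-SVP, 21.3 kcal/mol at B3LYP/6-31G(d), 27.2 kcal/mol at M06-2X/6-311+G(d,p), 26.0 kcal/mol at PBE0-D3(BJ)/def2-SVP and 32.9 kcal/mol at ωB97X-D/def2-TZVP. The blind forecast of 36.0 kcal/mol for the barrier in electronic energy above the reactant at its lowest located minimum at ωB97X-D/def2-TZVP//B3LYP-D3(BJ)/def2-SVP in the gas phase was 3.1 kcal/mol too high.

Next, the geometry. I look at the two carbon-sulfur bonds of the ring. The optimised structure starts with C6-S8 at 1.85 Å at the reactant end of the path and C3-S8 at 1.85 Å.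

I go to the saddle point and take one bond at a time. There I find C6-S8 at 2.38 Å at the transition state. The forecast of 2.33 Å for C6-S8 was 0.05 Å too short, which counts as a hit.

The saddle point also has C3-S8 at 2.22 Å. The forecast of 2.42 Å for C3-S8 was 0.20 Å too long. The forecast that C3-S8 would be the longer of the two does not hold.

Lengths alone leave the electrons out. I want the bond orders. By bond order is meant the Wiberg bond order in the IAO basis, by charge the IAO charge, at B3LYP-D3(BJ)/def2-SVP.

The two breaking bonds have C6-S8 with a bond order of 0.32 at the transition state and C3-S8 with a bond order of 0.40. Between the ring carbons I read C6-C7 with a bond order of 1.41, C5-C3 with a bond order of 1.30 and C7-C5 with a bond order of 1.45. On sulfur I note a charge of 1.92 e on S8 at the reactant end of the path and a charge of 1.53 e on S8 at the transition state.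

How do the bonds change along the path? Along the path the bonds change in one stage.

How far have the breaking bonds come? C6-S8 has covered 57% of the way to its product bond order at the transition state, and C3-S8 has covered 47% of the way to its product bond order. The forecast that C3-S8 would run ahead of C6-S8 does not hold. On average the two breaking bonds stand at 52% of their change in bond order.

That leaves the shape of the saddle point. The blind forecast that the transition state would be central holds: this is a central transition state.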